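A methylene group, a carbonyl carbon, a ring oxygen and an alkylidene carbon stand side by side in the four-membered ring of the reactant in `COC(OC)/C(C)=[C:6]1/[CH2:1][C:7](=O)[O:5]1>>COC(OC)C(C)=[C:6]=[O:5].O=[C:7]=[CH2:1]`. The step drawn here, read from left to right, is a [2+2] cycloreversion of a 4-alkylidene beta-lactone to two ketenes. Around the ring of `COC(OC)/C(C)=[C:6]1/[CH2:1][C:7](=O)[O:5]1` the atoms run C1, C7, O5, C6 and back to C1. C1 is the methylene carbon: it bears two hydrogens, and its ring neighbours are C6 and C7. C7 is the carbonyl carbon: it bears an exocyclic oxygen by a double bond and is tied to C1 and O5 by single bonds. O5 is the ring oxygen, singly bonded to C7 and C6. C6 bears no hydrogen: beside its single bonds to C1 and O5 it has an exocyclic double bond to an alkene carbon. That alkene carbon bears a methyl group and a dimethoxymethyl group, which is a carbon with one hydrogen and two methoxy groups. Both groups stand one atom away from C6, outside the ring. Two bonds on opposite sides of the ring break: C1-C6 and C7-O5. The two remaining ring bonds stay: C1-C7 rises to a double bond, and O5-C6 rises to a double bond. The exocyclic double bonds at C6 and C7 are drawn unchanged on both sides. The ring is gone in the products. C6 now bears O5 and the alkene carbon by two double bonds in the ketene `COC(OC)C(C)=C=O`, which keeps the methyl and dimethoxymethyl groups. C7 now bears C1 and its oxygen by two double bonds in the ketene `[CH2:1]=[C:7]=O`, where C1 is a methylene end. Gas phase, electronic energies, barriers from the reactant at its lowest located minimum; the geometries come from B3LYP-D3(BJ)/def2-SVP. Between B3LYP-D3(BJ)/def2-SVP and ωB97M-V/def2-TZVP this step's barrier moves by +1.6 kcal/mol: from 51.5 kcal/mol to 53.1 kcal/mol. Over 55 steps of the class, computed alike, that change has a median of +2.0 kcal/mol; its middle eight tenths run from +0.8 kcal/mol to +3.6 kcal/mol: this step lies inside that span. A next step of this class computed alike: its barrier at B3LYP-D3(BJ)/def2-SVP plus the class's median, give or take 1.6 kcal/mol, is what to expect at ωB97M-V/def2-TZVP: it held in eight of ten or more of these steps. For this step too the sum came within the allowance: 53.5 kcal/mol, 0.4 kcal/mol from its barrier at ωB97M-V/def2-TZVP; without the median added the miss is 1.6 kcal/mol; this step is one of the 55 steps counted.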